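`CC(C)(Cl)[C:2]#[CH:8].C[BH:4]C>>CC(C)(Cl)/[CH:2]=[CH:8]/[B:4](C)C`

`CC(C)(c1ccco1)[C:2]#[CH:8].C[BH:4]C>>CC(C)(c1ccco1)/[CH:2]=[CH:8]/[B:4](C)C`

Taken from left to right as drawn, the one reaction is a hydroboration of an alkyne by a free monomeric borane, boron and hydrogen adding to one side over four centres and so is the other.

One group is changed between the two drawings: a chlorine atom in the chloro member, a 2-furyl ring in the 2-furyl member, attached through the ring carbon next to its oxygen. On the left-hand side of each reaction stand two molecules. One is a terminal alkyne with a triple bond between C2 and C8: C8 is the end carbon and carries its own hydrogen, while C2 carries a carbon bearing two methyl groups and the changed group. The other is a borane in which B4 carries two methyl groups and H4. On the right-hand side of each reaction stands one molecule, an alkenyl borane. It has two bonds that the left-hand side lacks, C8-B4 and C2-H4, and B4-H4 is gone. C8-C2, a triple bond on the left-hand side, is a double bond on the right-hand side. On both sides of both reactions the changed group is bonded to the carbon next to C2. It therefore sits on none of the atoms whose bonds change, but one carbon away from C2.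

Structures are not part of the comparison: reactants and products are those of B3LYP-D3(BJ)/def2-SVP, and so are the harmonic frequencies; two reaction energies within 1.0 kcal/mol of each other are too close to call; otherwise the more negative one is named as the lower; one definition serves both members: right-hand side less left-hand side, taken between the separate, relaxed molecules of the two sides; the four reaction energies are computed at B3LYP-D3(BJ)/def2-SVP for the gas phase; each free energy is that of ideal gases at 1 atm and 298.15 K; both reactions join two molecules into one; the entropy lost with the free motion of two molecules enters only the free energy, with a plus sign.

The chloro member's reaction energy in electronic energy amounts to -56.7 kcal/mol, the 2-furyl member's to -54.9 kcal/mol; the chloro member's reaction energy is the lower of the two, by 1.8 kcal/mol.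

Taken in free energy, the reaction energy is -41.1 kcal/mol in the chloro member's case and -39.0 kcal/mol in the 2-furyl member's: the chloro member is lower in reaction energy by 2.1 kcal/mol.

The difference, the 2-furyl member's reaction energy less the chloro member's, is itself a reaction energy: that of a formal exchange, the 2-furyl member's reaction run forwards and the chloro member's run backwards.

Between electronic energy and free energy the shifts in reaction energy are +15.6 kcal/mol for the chloro member, +15.9 kcal/mol for the 2-furyl member: the difference goes from +1.8 kcal/mol to +2.1 kcal/mol, a change of 0.3 kcal/mol.

For 75 pairs from 50 reactions of the class, one reaction energy shifts by 15.7 kcal/mol and a pair's difference by 0.5 kcal/mol (median sizes); in eight pairs out of ten the difference changes by 0.8 kcal/mol at most; of 50 pairs with a lower member in electronic energy, that member is still the lower in free energy in 47, the other one in none, and the call is too close in 3; this pair is part of that count.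

Looking ahead to the next pair of this class, no correction is applied: the difference in electronic energy is taken over in free energy, and eight times out of ten that misses by 0.8 kcal/mol or less; of the 50 ranked pairs the ranking survives in 47; the 0.5 kcal/mol of a difference compares with 15.7 kcal/mol for a reaction energy on its own: at least double; agreement between the two settings is counted; the accuracy of the harmonic treatment is a separate matter.

This pair's own difference changes by 0.3 kcal/mol between the two settings, within the rule's 0.8 kcal/mol; the ranking is the same both times: the chloro member lies lower in electronic energy and in free energy.

How often such an estimate holds was counted on some computed cases of the class; for further cases it may hold less often.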